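Bonds to make and break, read off `FC(F)[C:9]#[N+:8][S-:4].COC[C:1](c1ncco1)=[O:3]>>COC[C@:1]1(c2ncco2)[C:9](C(F)F)=[N:8][S:4][O:3]1`: C9-C1 and S4-O3 are new, C9-N8 goes from a triple to a double bond, and C1-O3 drops to a single bond, while neither of those two is lost outright.

The step drawn here, read from left to right, is a 1,3-dipolar cycloaddition of a nitrile sulfide to a carbonyl group. This way round is one of two ways in which these two partners could add; calculation alone does not settle which way such partners take in an experiment.

One molecule, `FC(F)[C:9]#[N+:8][S-:4]`, is the dipole, with the chain C9, N8, S4. As drawn, C9 is triply bonded to N8, N8 bears the formal plus charge, and S4 bears the formal minus charge and stands at the end of the chain, bonded to N8 alone. The one substituent on the chain is a difluoromethyl group on C9, whose carbon holds two fluorines and one hydrogen.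

The other molecule, `COC[C:1](=[O:3])c1ncco1`, is a ketone. Its carbonyl carbon C1 carries two groups: a methoxymethyl group, whose methylene links C1 to the ether oxygen, and an oxazole ring, joined through the ring carbon between the ring nitrogen and the ring oxygen. O3 is the carbonyl oxygen, bonded to C1 alone, and this molecule has no formal charges as drawn.

The product, `COC[C@@:1]1(c2ncco2)[O:3][S:4][N:8]=[C:9]1C(F)F`, holds one new five-membered ring made of C1, C9, N8, S4 and O3. C1 is now a stereocentre with four different neighbours: O3, C9, the methylene carbon and the oxazole carbon. C9 now bears C1, the difluoromethyl group and the double bond to N8. S4 now has two neighbours, N8 and O3, and the formal charges are gone.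

Measured from the separated molecules, the two barriers share one level, B3LYP-D3(BJ)/def2-SVP, which also gave geometries and harmonic frequencies; each gas counts as ideal, 1 atm, 298.15 K; in this class two molecules meet at the saddle point. To reach a free energy of activation the electronic barrier is corrected for zero-point energy, for thermal enthalpy and, through minus the temperature times its change, for entropy. This step's correction, +15.0 kcal/mol, is the barrier in free energy, 23.3 kcal/mol, less the electronic barrier, 8.3 kcal/mol. Taken alone the entropy term amounts to +14.4 kcal/mol; joining two freely moving molecules into one unit at the saddle point trades translation and rotation for vibration. In the 52 steps counted for this class the median correction is +13.8 kcal/mol, four in five from +12.3 kcal/mol to +15.1 kcal/mol; this step's correction lies inside that range. Expect a further step's barrier in free energy to be its electronic barrier plus 13.8 kcal/mol, with a margin of 1.5 kcal/mol, as in at least four of five counted steps of the class. For this step the sum is 22.1 kcal/mol, the computed barrier 23.3 kcal/mol: a gap of 1.2 kcal/mol, inside the margin.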